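Reading `Clc1cccc(C[C:1]#[CH:5])c1.C1CO[BH:8]O1>>Clc1cccc(C/[CH:1]=[CH:5]/[B:8]2OCCO2)c1` for the bonds to be made and broken gives C5-B8 and C1-H8 as the new bonds and B8-H8 as the one that is lost. As drawn, from left to right, this step is a hydroboration of an alkyne by a free monomeric borane, boron and hydrogen adding to one side over four centres.

On the left stand two molecules. One is a terminal alkyne: a single methylene group joins a benzene ring to the triple bond, and a chlorine sits on that ring, meta to the methylene group. The other is the borane, a five-membered ring of one boron, two oxygens and two carbons, with the two carbons making up a pair of linked methylene groups. In this molecule B8 carries H8 and its two ring oxygens. C1 is the inner alkyne carbon, bonded to the methylene group and to C5. C5 is the outer alkyne carbon and carries one hydrogen.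

On the right stands a single molecule, a boronic ester of an alkene. H8 passes from B8 to C1, and B8 is bonded to C5 and the two ring oxygens. C5 carries B8 and its hydrogen, while C1 carries the former H8 and the methylene group. C5-C1 is drawn triple on the left and double on the right. The drawing places B8 and H8 on one side of that double bond, with the methylene group across from B8.

The two levels differ in how the energy is computed, not in the structures: the geometries are those of B3LYP-D3(BJ)/def2-SVP; reaction energies are differences between the separate, relaxed molecules of the two sides; the energies are electronic, in the gas phase. At M06-2X/def2-TZVP this step's reaction energy is -48.4 kcal/mol; at ωB97M-V/def2-TZVP it is -50.5 kcal/mol: a shift of -2.1 kcal/mol. Over 155 counted steps of this class, the median shift is -1.9 kcal/mol, with eight of ten between -2.3 kcal/mol and -1.5 kcal/mol; this step, one of those counted, lies inside that span. As to a further step of the class, the class's rule gives that step's reaction energy at ωB97M-V/def2-TZVP as the one at M06-2X/def2-TZVP less 1.9 kcal/mol, give or take 0.4 kcal/mol, as far as that span reaches from the median; such a margin covers the move from one level to the other and says nothing of the error left at the second. For this step the rule yields -48.4 kcal/mol less 1.9 kcal/mol, that is -50.3 kcal/mol; at ωB97M-V/def2-TZVP the calculation gives -50.5 kcal/mol, 0.2 kcal/mol away, inside the margin; the rule aside, 2.1 kcal/mol separates the value at M06-2X/def2-TZVP from the value at ωB97M-V/def2-TZVP.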